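In the reactant `[H]/N=[C:1](\C)[O:4][CH2:8][OH:9]`, C1 carries three groups: a methyl group, an imino group whose nitrogen bears one hydrogen, and the oxygen O4. O4 is the bridge to C8, a methylene carbon with two hydrogens, and C8 carries the hydroxyl oxygen O9 as its other substituent. The chain from C1 to O9 runs through O4 and C8, and the molecule holds no ring as drawn. The step is written `[H]/N=[C:1](\C)[O:4][CH2:8][OH:9]>>[O:4]=[CH2:8].[H]/N=[C:1](\C)[OH:9]`. Steps of two public data sets, computed anew, with the same pattern of forming, breaking and order-changing bonds between the same elements make up its class.

All the bonds that change lie among the four heavy atoms C1, O4, C8 and O9. C1-O9 forms. C1-O4 breaks, and C8-O9 breaks. C8-O4 rises to a double bond. At C1 one oxygen therefore takes the place of another, while the methyl group and the imino group stay on this carbon as drawn. The carbon-nitrogen double bond of the imino group is drawn the same on both sides of the reaction. The hydrogen of the hydroxyl group stays on O9, and the two hydrogens of C8 stay on C8. At the saddle point the reacting atoms C1, O4, C8 and O9 form a ring of four atoms. One molecule gives two: formaldehyde `[CH2:8]=[O:4]`, in which C8 now bears O4 as a carbonyl oxygen, and `[H]/N=[C:1](\C)[OH:9]`, in which C1 now bears O9 as its hydroxyl group.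

On geometries from B3LYP-D3(BJ)/def2-SVP throughout: electronic energies in the gas phase, with barriers from the minimum at the reactant end of the path. -0.5 kcal/mol: by so much this step's barrier moves from B3LYP/def2-SVP, 59.9 kcal/mol, to B3LYP-D3(BJ)/def2-SVP, 59.4 kcal/mol. In its class, 112 steps computed alike, the same change comes to -0.7 kcal/mol in the median and to between -1.5 kcal/mol and -0.1 kcal/mol in eight of ten: this step lies inside that span. What to allow for on a next step of this class computed alike: 0.8 kcal/mol around the barrier at B3LYP/def2-SVP with the class's median added, as in eight of ten or more of these steps. On this step itself 59.9 kcal/mol with the median added gives 59.2 kcal/mol, 0.2 kcal/mol from the 59.4 kcal/mol at B3LYP-D3(BJ)/def2-SVP: within that allowance; with nothing added the two barriers lie 0.5 kcal/mol apart; this step is one of the 112 steps counted.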